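Exam question: for the step `O=c1o[cH:5][cH:7][cH:8][c:4]1F.CS[C:2]#[CH:3]>>CS[C:2]1=[CH:3][C@H:5]2OC(=O)[C@:4]1(F)[CH:8]=[CH:7]2`, how high is the free-energy barrier, how long are the two forming bonds at the transition state, and where on the path does that transition state lie?

On seeing the two structures, the forecaster thought that the six-membered ring would be a reluctant diene. The step drawn here, read from left to right, is a Diels-Alder reaction of a 2-pyrone with an alkyne. In this step, partner A is `O=c1o[cH:5][cH:7][cH:8][c:4]1F`, which bears C4, C5, C7 and C8, and partner B is `[CH:3]#[C:2]SC`, which bears C2 and C3.

The structures can be read as follows. In partner A, C5 is bonded to the ring oxygen and carries a hydrogen, while C4 carries the fluorine and is bonded to the carbonyl carbon. In partner B, C2 carries the methylthio group and C3 carries a hydrogen. Two bonds form, C4-C2 and C5-C3, and the product is a bicyclic lactone in which the ester group forms a bridge between C4 and C5. In the ring, C8-C7 rises to a double bond, while C4-C8 and C7-C5 drop to single bonds; in partner B, C2-C3 drops from a triple to a double bond.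

The forecast of the barrier rested on three thoughts. The forecaster reasoned that the ring would resist the reaction. It thought that a triple bond would be a weaker partner than a double bond. It reasoned that joining two molecules would cost translational and rotational freedom. Each of these should add to the free energy of activation.

The forecast of the two lengths rested on the polarization of the partners. The forecaster reasoned that the methylthio group would enrich C3 and leave C2 poorer. It expected the ester group to draw electron density through the conjugated chain. That pull should make C5 the more electrophilic end of the diene. The forecaster thought that C4 would be less inclined to accept the substituted carbon C2. The natural match should therefore bring C3 toward C5 first, and C5-C3 should be the shorter and more developed contact. The forecaster expected C4-C2 to lag and stay long because a quaternary fluorinated centre would form at C4.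

On the position of the transition state, the forecaster judged that two partly formed bonds and a ring still short of pyramidal would place it in the middle of the path. It expected a structure that would look like neither the reactants nor the product.

Now the energies. The level is PBE0-D3(BJ)/def2-TZVP//B3LYP-D3(BJ)/def2-SVP in the gas phase and the energies are given in free energy (low modes after Grimme, 1 atm), unless something else is named; a barrier is counted from the separated molecules.

The frontier orbitals offer a starting point. The two that face each other are the HOMO of partner B at -6.2 eV at B3LYP-D3(BJ)/def2-SVP and the LUMO of partner A at -2.0 eV at B3LYP-D3(BJ)/def2-SVP. Of the two possible pairings, the gap from the HOMO of partner B to the LUMO of partner A at B3LYP-D3(BJ)/def2-SVP, 4.2 eV, is smaller than the gap from the HOMO of partner A to the LUMO of partner B at B3LYP-D3(BJ)/def2-SVP, 6.6 eV.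

Reaching the saddle point asks both partners to change shape, and the electronic distortion energy of partner B at B3LYP-D3(BJ)/def2-SVP in the gas phase, 12.2 kcal/mol, is smaller than that of partner A, 20.2 kcal/mol. Against this stands an electronic interaction energy of -18.0 kcal/mol between the two distorted partners at the transition state at B3LYP-D3(BJ)/def2-SVP in the gas phase. The 20.2 kcal/mol of electronic energy to distort partner A, the 12.2 kcal/mol of electronic energy to distort partner B and the electronic interaction energy of -18.0 kcal/mol between them add up to the barrier of 14.4 kcal/mol in electronic energy above the separated molecules at B3LYP-D3(BJ)/def2-SVP in the gas phase.

The quantity that the question asks for is a barrier in free energy (low modes after Grimme, 1 atm) above the separated molecules at PBE0-D3(BJ)/def2-TZVP//B3LYP-D3(BJ)/def2-SVP in the gas phase that comes to 30.3 kcal/mol. The blind forecast of 27.0 kcal/mol for the barrier in free energy (low modes after Grimme, 1 atm) above the separated molecules at PBE0-D3(BJ)/def2-TZVP//B3LYP-D3(BJ)/def2-SVP in the gas phase was 3.3 kcal/mol too low. Beyond the saddle point comes a -24.0 kcal/mol reaction energy in free energy (low modes after Grimme, 1 atm) between the separate, relaxed molecules of the two sides at PBE0-D3(BJ)/def2-TZVP//B3LYP-D3(BJ)/def2-SVP in the gas phase.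

The geometry is next. The path has a single stage. The optimised saddle point has C4-C2 at 2.53 Å at the transition state. The forecast of 2.45 Å for C4-C2 was 0.08 Å too short, which counts as a hit. The other new bond appears as C5-C3 at 2.05 Å. The forecast of 2.15 Å for C5-C3 was 0.10 Å too long, which counts as a hit. For comparison, the finished bonds stand at C4-C2 at 1.54 Å at the product end of the path and C5-C3 at 1.52 Å.

What remains is the position of the saddle point on the path. Charges are IAO charges and bond orders are Wiberg bond orders in the IAO basis, at B3LYP-D3(BJ)/def2-SVP. The new bonds appear in the calculation as C4-C2 with a bond order of 0.20 at the transition state and C5-C3 with a bond order of 0.44. Within the ring the saddle point has C8-C7 with a bond order of 1.44, C4-C8 with a bond order of 1.39 and C7-C5 with a bond order of 1.33, and the bond of partner B appears as C2-C3 with a bond order of 2.37. Expressed as progress, C4-C2 has covered 21% of the way to its product bond order, and C5-C3 has covered 44% of the way to its product bond order. The two forming bonds have made 32% of their change in bond order on average. The two bonds give a synchronicity of 0.64 at the transition state. The blind forecast that the transition state would be central does not hold: the saddle point is early.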